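Question: in `C[C@H:9]1[C:5](=O)[CH:2]=[C:4]1C(F)(F)F>>C/[CH:9]=[C:4](\C(F)(F)F)[CH:2]=[C:5]=O`, which bonds change, what does the transition state look like, and what does the step cost in energy?

Answer: one bond has to break, C5-C9, and the drawing shows no new bond between atoms that were apart. C5-C2 rises to a double bond, C4-C9 rises to a double bond, and C2-C4 drops to a single bond. As drawn, from left to right, this step is an electrocyclic ring opening of a cyclobutenone to a vinylketene. The ring of the reactant has four atoms: C5, C2, C4 and C9. C5 carries the carbonyl oxygen, C9 carries a methyl group and a hydrogen, C4 carries the trifluoromethyl group, and C2 carries a hydrogen. In the product, C5 is the central carbon of the ketene unit, joined to C2 and to the oxygen, while C9 keeps its methyl group and its hydrogen.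

Three questions are open. How far has C5-C9 stretched at the transition state? Have the other ring bonds moved along with it? Does charge shift onto either end of the breaking bond?

The optimised reactant has C5-C9 measuring 1.57 Å at the reactant end of the path, and the saddle point has C5-C9 measuring 2.09 Å at the transition state. Throughout, charges are IAO charges and bond orders are Wiberg bond orders in the IAO basis, at B3LYP-D3(BJ)/def2-SVP. The saddle point shows a bond order of 0.44 for C5-C9 at the transition state, and C5-C9 has covered 55% of the way to its product bond order. For the other three ring bonds the same structure has a bond order of 1.31 for C5-C2, a bond order of 1.43 for C2-C4 and a bond order of 1.30 for C4-C9. This is a central transition state. The path has a single stage. The saddle point carries a single imaginary frequency of 601i cm-1.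

At C5 the calculation places 0.38 e on C5 at the reactant end of the path, then 0.39 e on C5 at the transition state. At C9 the charge runs from -0.15 e on C9 at the reactant end of the path to -0.19 e on C9 at the transition state.

What does opening the ring cost? For the energies, here the level is ωB97M-V/def2-TZVP//B3LYP-D3(BJ)/def2-SVP in the gas phase, energies are told in enthalpy and a barrier is measured from the minimum at the reactant end of the path, save where something else is named. In the calculation the climb comes out as a 26.5 kcal/mol barrier above the minimum at the reactant end of the path, in enthalpy at ωB97M-V/def2-TZVP//B3LYP-D3(BJ)/def2-SVP in the gas phase. How does a surrounding continuum touch that height? Going from the gas phase to the SMD (solvation model based on density) continuum model of acetonitrile at B3LYP-D3(BJ)/def2-SVP, in electronic energy, raises the barrier, counted from the reactant at its lowest located minimum, by 1.8 kcal/mol. And where does the step end, set against the reactant? The computed path closes with a reaction energy of -2.0 kcal/mol between the minima at the two ends of the path, in enthalpy at ωB97M-V/def2-TZVP//B3LYP-D3(BJ)/def2-SVP in the gas phase.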